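In `C/[N:6]=[CH:2]/[CH:7]=[CH:5]\[O:3][Si:9](C)(C)c1ccoc1>>C[N:6](/[CH:2]=[CH:7]\[CH:5]=[O:3])[Si:9](C)(C)c1ccoc1`, the bond N6-Si9 has to be made and the bond O3-Si9 has to be broken. The step drawn here, read from left to right, is a 1,5-shift of a silyl group from oxygen to nitrogen.

What is the starting molecule? It holds an open chain of five heavy atoms, in the order N6, C2, C7, C5, O3, with one double bond between N6 and C2 and another between C7 and C5. N6 bears a methyl group besides C2. C2, C7 and C5 each bear one hydrogen. O3 bears Si9. As drawn, the methyl group on N6 and C7 lie on opposite sides of the N6-C2 double bond, and C2 and O3 lie on the same side of the C7-C5 double bond.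

What does the silicon carry? Si9 bears two methyl groups and a furan ring besides O3. The furan is a five-membered ring, joined to silicon through a carbon that has no bond to the ring oxygen. All three groups stay on silicon, and the furan ring is drawn alike on both sides.

What happens along the chain? C2-C7 rises to a double bond and C5-O3 rises to a double bond. N6-C2 drops to a single bond and C7-C5 drops to a single bond.

What is new in the product? N6 now bears the methyl group, C2 and Si9, all by single bonds. O3 is a carbonyl oxygen on C5, and C5 keeps its hydrogen as an aldehyde carbon. The double bond between C2 and C7 is drawn with N6 and C5 on the same side.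

Gas phase, electronic energies, barriers from the reactant at its lowest located minimum; the geometries come from B3LYP-D3(BJ)/def2-SVP. This step's barrier is 7.6 kcal/mol at B3LYP-D3(BJ)/def2-SVP and 7.6 kcal/mol at ωB97M-V/def2-TZVP: it moves by 0.0 kcal/mol. Of its class 45 steps are computed alike: for them that move has a median of 0.0 kcal/mol, and eight of ten lie between -0.7 kcal/mol and +1.3 kcal/mol: this step lies inside that span. Between B3LYP-D3(BJ)/def2-SVP and ωB97M-V/def2-TZVP the class's median move is small, 0.0 kcal/mol: on a next step of this class computed alike it is the allowance that counts: 1.3 kcal/mol around the barrier at B3LYP-D3(BJ)/def2-SVP with the median added, as in eight of ten or more of these steps. On this step itself 7.6 kcal/mol with the median added gives 7.6 kcal/mol, 0.0 kcal/mol from the 7.6 kcal/mol at ωB97M-V/def2-TZVP: within that allowance; with nothing added the two barriers lie 0.0 kcal/mol apart; this step is itself among the 45 steps counted.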